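Student: How far does the barrier of this cycloaddition depend on the level at which its energy is evaluated?

Tutor: Let us begin with the two molecules as drawn. One is `CC(=O)[C:9]#[N+:6][O-:4]`, in which C9 carries an acetyl group and is triply bonded to N6, and N6 bears a formal positive charge while its neighbour O4 bears a formal negative one. The other is `CC/[CH:1]=[CH:5]/C=O`, an alkene in which C1 carries an ethyl group and C5 carries an aldehyde group. In the product `CC[C@H:1]1[O:4][N:6]=[C:9](C(C)=O)[C@@H:5]1C=O` the acetyl-bearing carbon is joined to the aldehyde-bearing carbon, and the oxygen is joined to the ethyl-bearing carbon. Two bonds are made: C9-C5 forms and O4-C1 forms. As drawn, C5-C1 drops to a single bond and C9-N6 drops to a double bond. At the saddle point the reacting atoms form a ring of five atoms.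

Now we need an energy, and with it a convention: the level is B3LYP-D3(BJ)/def2-SVP in the gas phase and the energies are given in electronic energy, unless something else is named; a barrier is counted from the separated molecules. The saddle point and the minima on both sides were optimised at that level, and the other two levels are single points on those structures. What is open, then? What does a change of level do to the height of this one barrier, which way, and by how much?

The shifts come before the heights. For one of the other levels, going from B3LYP-D3(BJ)/def2-SVP to M06-2X/def2-TZVP//B3LYP-D3(BJ)/def2-SVP, in electronic energy in the gas phase, raises the barrier, counted from the separated molecules, by 7.4 kcal/mol. For the remaining one, going from B3LYP-D3(BJ)/def2-SVP to ωB97M-V/def2-TZVP//B3LYP-D3(BJ)/def2-SVP, in electronic energy in the gas phase, raises the barrier, counted from the separated molecules, by 4.6 kcal/mol.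

With the shifts in hand we can turn to the heights themselves, in the same order of levels: keeping the structures of the saddle point and of the minima on both sides as B3LYP-D3(BJ)/def2-SVP gave them, the barrier in electronic energy above the separated molecules in the gas phase is 5.8 kcal/mol at B3LYP-D3(BJ)/def2-SVP, 13.2 kcal/mol at M06-2X/def2-TZVP and 10.4 kcal/mol at ωB97M-V/def2-TZVP.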